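How far does the barrier of this step move between two kinds of calculation, and what do I allow for on the next step of its kind?

Let us read the groups on the reacting atoms straight from the drawing: `C[Si:8](C)(C)[C:3](c1cccc(C(F)(F)F)c1)=[O:7]>>C[Si:8](C)(C)[O:7][C:3]c1cccc(C(F)(F)F)c1`. The step drawn here, read from left to right, is a 1,2-shift of silicon from carbon to oxygen in an acylsilane.

Start with the reactant. C3 is the carbonyl carbon, and it has three neighbours: O7 through a double bond, Si8 through a single bond, and a benzene ring through a single bond. O7 is bonded to C3 alone. Si8 bears three methyl groups besides C3, and with them it forms a trimethylsilyl group. The benzene ring is six-membered and holds one further substituent, a trifluoromethyl group, placed meta to the ring carbon that bears C3. Every atom in the drawing is neutral, on the left and on the right, and both sides have the same atoms, so the two molecules are isomers.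

Now compare the two sides, bond by bond. Three bonds change, all among the labelled atoms Si8, C3 and O7. Si8-O7 forms. Si8-C3 breaks. C3-O7 drops to a single bond. The three methyl groups stay on Si8, and the ring with its trifluoromethyl group stays on C3.

The new bond in the product makes O7 a bridge between Si8 and C3, so C3 now bears a trimethylsilyloxy group. C3 is a carbene carbon with two bonds, one to O7 and one to the ring.

The geometries come from B3LYP-D3(BJ)/def2-SVP; the barriers, electronic energies in the gas phase, count from the reactant at its lowest located minimum. This step's barrier reads 33.9 kcal/mol at B3LYP/def2-SVP and 36.2 kcal/mol at B3LYP-D3(BJ)/def2-SVP, a move by +2.3 kcal/mol. Of its class 41 steps are computed alike: for them that move has a median of +1.4 kcal/mol, and eight of ten lie between +0.5 kcal/mol and +2.1 kcal/mol: this step lies over the upper end of that span. In eight of ten or more of these steps the class's median, added to the barrier at B3LYP/def2-SVP, gave the barrier at B3LYP-D3(BJ)/def2-SVP to within 0.9 kcal/mol: on a next step of the class computed alike allow for that much. For this step the sum is 35.3 kcal/mol and the barrier at B3LYP-D3(BJ)/def2-SVP 36.2 kcal/mol: 0.9 kcal/mol apart, within the allowance; the allowance is the longer of the span's two sides, so a step beyond the span's nearer end can still lie within the allowance; taken as it is, the barrier at B3LYP/def2-SVP misses that at B3LYP-D3(BJ)/def2-SVP by 2.3 kcal/mol; this step is itself among the 41 steps counted.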